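Notes to self on the elimination `[SH-:4].C1C[C@@H:3]([Br:9])[CH2:5]C1>>[SH2:4].[Br-:9].C1C[CH:3]=[CH:5]C1`. Start with what the drawing shows. The substrate `[Br:9][CH:3]1CCC[CH2:5]1` is a five-membered carbon ring with one bromine on it. That bromine sits on C3, a ring carbon that also carries one hydrogen and two ring neighbours. One of those neighbours is C5, a ring methylene, and H5 is one of its two hydrogens. The other reagent is `[SH-:4]`, an anion with the formal negative charge on S4, which already carries one hydrogen. On the product side there are three species: `S`, `[Br-]` and the ring alkene `C1=CCCC1`.

Bookkeeping of the bonds. S4-H5 forms. H5-C5 breaks. C3-Br9 breaks, and the negative charge ends up on Br9. C5-C3 rises to a double bond. The shape of the transition state is anti.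

Questions to carry along. Is there an intermediate, or does everything happen in a single pass? Which goes first, the departure of the bromide or the transfer of the proton? Where on the path does the transition state lie, and how high is it?

Conventions, said once and then left alone: unless something else is named, an energy here is an electronic energy at B3LYP-D3(BJ)/ma-def2-SVP (with p functions on hydrogen) in a conductor-like polarizable continuum model of acetonitrile, and a barrier is counted from the complex of the two partners; the geometries were optimised in that medium too. Also, the bond orders are of Wiberg's kind, in the IAO basis.

On the question of an intermediate, the path runs in one stage.

Now walk the path from the reactant end. The thing to look at near the middle of the stretch is how the bromine end compares with the proton end: the distance from C3 to its leaving group, against the two distances that H5 keeps to its old and new partners. In the calculation, 49% into the stretch of the path in which the bonds change, the electronic energy at B3LYP-D3(BJ)/ma-def2-SVP (with p functions on hydrogen) in a conductor-like polarizable continuum model of acetonitrile stands at 13.4 kcal/mol above the complex of the two partners; S4-H5 is 2.18 Å long (bond order 0.14), H5-C5 is 1.15 Å long (0.74), C3-Br9 is 2.63 Å long (0.44).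

That point sends me to the question of sequence. For the bromide against the new bond to sulfur, along the path S4-H5 lags behind C3-Br9. For the bromide against the old bond from carbon to hydrogen, along the path H5-C5 lags behind C3-Br9. For the two bonds that H5 takes part in, along the path H5-C5 and S4-H5 change together.

Next, the position of the top. According to the computed path, the transition state comes at 67% of the stretch of the path in which the bonds change. Going by the bonds themselves, judged by how far the bond changes have come, the transition state is central.

Then the height. The path's own top corresponds to a barrier in electronic energy above the complex of the two partners at B3LYP-D3(BJ)/ma-def2-SVP (with p functions on hydrogen) in a conductor-like polarizable continuum model of acetonitrile that comes to 14.6 kcal/mol. A single-point energy on the same geometries yields a barrier in electronic energy above the complex of the two partners at ωB97M-V/def2-TZVP//B3LYP-D3(BJ)/ma-def2-SVP (with p functions on hydrogen) in a conductor-like polarizable continuum model of acetonitrile that comes to 21.9 kcal/mol. Keep both numbers in the notes with their methods attached.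

Finally the product end. What to check there: whether H5 has settled on S4, how distant Br9 stands from C3, and where the energy has come to relative to the starting complex. At that end, 99% into the stretch of the path in which the bonds change, the electronic energy at B3LYP-D3(BJ)/ma-def2-SVP (with p functions on hydrogen) in a conductor-like polarizable continuum model of acetonitrile stands at 0.4 kcal/mol below the complex of the two partners; S4-H5 is 1.37 Å long (bond order 0.88), H5-C5 is 1.96 Å long (0.07), C3-Br9 is 3.04 Å long (0.02).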